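`[N-:4]=[N+:3]=[O:2].CC(C)C[CH:5]=[C:1](C)C>>CC(C)C[C@@H:5]1[N:4]=[N:3][O:2][C:1]1(C)C`

`[N-:4]=[N+:3]=[O:2].CCOC(=O)[CH:5]=[C:1](C)C>>CCOC(=O)[C@H:5]1[N:4]=[N:3][O:2][C:1]1(C)C`

Taken from left to right as drawn, each of the two reactions is a 1,3-dipolar cycloaddition of nitrous oxide to an alkene.

Same in the isobutyl member and the ethoxycarbonyl member: the left-hand side is two separate molecules, nitrous oxide as the open chain N4, N3, O2 and an alkene with the double bond C1-C5. C1 carries two methyl groups, C5 one hydrogen. The right-hand side is one molecule, a ring of five atoms running C1, O2, N3, N4, C5 and back to C1. New on the right: O2-C1 and N4-C5, two bonds that tie the ends of the chain to the two alkene carbons. C1-C5 drops to a single bond, and O2-N3 drops to a single bond. The formal charges on N4 and N3 are gone, and no atom leaves.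

Now the one change, which is the group on C5. In the isobutyl member it is an isobutyl group, attached through its methylene carbon. In the ethoxycarbonyl member it is an ethoxycarbonyl group, attached through its carbonyl carbon. On the left-hand side this group sits directly on an alkene carbon, an atom whose bonds change. On the right-hand side it sits on that same atom, now the ring carbon bonded to N4 and C1.

Lower means more negative or less positive, and a lower member is named only where the two differ by more than 1.0 kcal/mol; what is compared throughout is the electronic reaction energy in the gas phase; structures are not part of the comparison: reactants and products are those optimised at B3LYP-D3(BJ)/def2-SVP for both levels; one definition serves both members: right-hand side less left-hand side, taken between the separate, relaxed molecules of the two sides.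

At B3LYP/def2-SVP, -4.3 kcal/mol is computed as the reaction energy of the isobutyl member, 3.2 kcal/mol as that of the ethoxycarbonyl member: a difference of 7.5 kcal/mol, and the isobutyl member lies lower.

For the reaction energy at B3LYP-D3(BJ)/def2-SVP the calculation returns -9.4 kcal/mol for the isobutyl member and -3.1 kcal/mol for the ethoxycarbonyl member; the isobutyl member's reaction energy is the lower of the two, by 6.3 kcal/mol.

The ethoxycarbonyl member's reaction energy less the isobutyl member's equals the energy of an exchange on paper, in which the ethoxycarbonyl member's reaction runs forwards and the isobutyl member's backwards.

The shifts from B3LYP/def2-SVP to B3LYP-D3(BJ)/def2-SVP are -5.1 kcal/mol (the isobutyl member) and -6.3 kcal/mol (the ethoxycarbonyl member); the difference between the two changes by 1.2 kcal/mol, from +7.5 kcal/mol to +6.3 kcal/mol.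

From 216 reactions of this class 245 pairs were formed and counted: 0.5 kcal/mol is the median size of a difference's change, 4.9 kcal/mol that of a reaction energy's shift; in eight pairs out of ten the change is 0.9 kcal/mol or less; a lower member is named at B3LYP/def2-SVP in 181 pairs; at B3LYP-D3(BJ)/def2-SVP that member stays lower in 165, gives way in none, and the call is too close in 16; the pairs counted for the class include this pair.

If a further pair from the class is to be judged, the difference at B3LYP-D3(BJ)/def2-SVP can be put equal to the one at B3LYP/def2-SVP, a rule that is off by 0.9 kcal/mol or less eight times out of ten; the lower member stays the lower in 165 of 181 pairs that can be ranked; for a single reaction energy the median shift is 4.9 kcal/mol: at least twice a difference's 0.5 kcal/mol; whether either level is right in itself, these counts do not say.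

This pair: a change of 1.2 kcal/mol in the difference, outside the 0.9 kcal/mol that covers eight pairs in ten; the isobutyl member stays the lower member, at B3LYP/def2-SVP and at B3LYP-D3(BJ)/def2-SVP.

How often such an estimate holds was counted on some computed cases of the class; for further cases it may hold less often.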